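The question is how the step `CC(=O)[N-:6]/[N+:1](C)=[N:5]/C.C=CC[CH:2]=[CH2:4]>>C=CC[C@@H:2]1[N:5](C)[N:1](C)[N:6](C(C)=O)[CH2:4]1` runs from the reactant end to the product end, where its transition state lies and how high it stands.

Two bonds have to be made, N5-C2 and N6-C4, and no bond is drawn as breaking. N5-N1 drops to a single bond, and C2-C4 drops to a single bond. As drawn, from left to right, this step is a 1,3-dipolar cycloaddition of an azimine to an alkene.

The three-nitrogen chain of `C/[N:5]=[N+:1](\C)[N-:6]C(C)=O` runs from N6 through N1 to N5. N6 carries the negative formal charge and the acetyl group, N1 carries the positive formal charge and a methyl group, and N5 carries another methyl group and the double bond to N1. In `C=CC[CH:2]=[CH2:4]`, C2 and C4 are the two carbons of one of the two double bonds: C4 is a methylene end, and C2 carries the allyl group. The other double bond bears no label, and it stands unchanged in the product as drawn. In that product N5 is bonded to C2, N6 is bonded to C4, and N1 stands between N5 and N6 with its methyl group. All three nitrogens are neutral in the drawing. The product as drawn has a five-membered ring, and the allyl group stays on it as a side chain.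

The path needs a convention for its energies. For everything below, the level is B3LYP-D3(BJ)/def2-SVP in the gas phase and the energies are given in electronic energy, unless something else is named; a barrier is counted from the complex of the two partners. The path computed for this step runs through the endo saddle point. Bond orders need a definition as well: the charges are IAO charges and the bond orders are of Wiberg's kind, in the IAO basis.

The atoms to watch are N5 with C2 and N6 with C4. At 3% of the stretch of the path in which the bonds change the electronic energy at B3LYP-D3(BJ)/def2-SVP in the gas phase is 6.9 kcal/mol above the complex of the two partners, with N5-C2 at 2.78 Å (bond order 0.05), N6-C4 at 2.65 Å (0.06).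

Where on the path does the transition state lie? The transition state comes at 57% of the stretch of the path in which the bonds change. How far have the bond changes come at that saddle point? Judged by how far the bond changes have come, the transition state is early. How high is that transition state? The calculation gives a barrier in electronic energy above the complex of the two partners at B3LYP-D3(BJ)/def2-SVP in the gas phase that comes to 15.4 kcal/mol. Beside it stands a barrier in electronic energy above the complex of the two partners at ωB97M-V/def2-TZVP//B3LYP-D3(BJ)/def2-SVP in the gas phase that comes to 21.1 kcal/mol. In the calculation, along the path the bonds change in one stage.

The same two pairs of atoms, N5 with C2 and N6 with C4, come up again beyond the saddle point. At 98% of the stretch of the path in which the bonds change the electronic energy at B3LYP-D3(BJ)/def2-SVP in the gas phase is 17.2 kcal/mol below the complex of the two partners, with N5-C2 at 1.61 Å (bond order 0.92), N6-C4 at 1.55 Å (0.93). At 98% of that stretch the path is not yet at its end: the energy there lies 12.0 kcal/mol above the minimum at the product end of the path. The whole step has a reaction energy of -29.2 kcal/mol in electronic energy between the minima at the two ends of the path at B3LYP-D3(BJ)/def2-SVP in the gas phase.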